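Student: How far does the barrier of this ring closure move when the level of theory is changed?

Start with the bonds, read off the labelled reaction `C[c:7]1[n:8][nH][c:5](O)[c:2]1C>>C[C:7]1=[C:2](C)[C:5]2(O)N[N:8]12`. One bond is made: C5-N8 forms. No bond of the starting ring is broken. In `C[c:7]1[n:8][nH][c:5](O)[c:2]1C` the atoms C5, C2, C7 and N8 all belong to a five-membered ring, where C5 carries the hydroxyl group and C2 and C7 each carry a methyl group. In `C[C:7]1=[C:2](C)[C:5]2(O)N[N:8]12` the new link runs across that ring, so two smaller rings share it. C7-C2 is drawn as a double bond in the product, while C5 has four single bonds there. At the saddle point the reacting atoms C5, C2, C7 and N8 form the larger of these rings, while C5 and N8 also form a ring of three atoms with the spectator NH nitrogen.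

The saddle point and the minima on both sides of it were optimised at B3LYP-D3(BJ)/def2-SVP, and every other level is a single point on those geometries. What does each change of level do to the barrier, and how high is the barrier in each case?

To speak of energies at all we need a convention: barriers are counted from the minimum at the reactant end of the path; unless something else is named they are given in electronic energy, in the gas phase, at B3LYP-D3(BJ)/def2-SVP.

Take the shifts before the barriers themselves. The same method can be applied with its dispersion term left out: at B3LYP-D3(BJ)/def2-SVP, in electronic energy, the D3(BJ) dispersion term moves the barrier, counted from the minimum at the reactant end of the path, by 0.8 kcal/mol, which counts as about the same. Next comes a change of both functional and basis set: in electronic energy in the gas phase, the change from B3LYP-D3(BJ)/def2-SVP to M06-2X/def2-TZVP//B3LYP-D3(BJ)/def2-SVP lowers the barrier, counted from the minimum at the reactant end of the path, by 3.3 kcal/mol. For the remaining level, in electronic energy in the gas phase, the change from B3LYP-D3(BJ)/def2-SVP to ωB97M-V/def2-TZVP//B3LYP-D3(BJ)/def2-SVP lowers the barrier, counted from the minimum at the reactant end of the path, by 5.2 kcal/mol.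

Now the barriers, in the same order of levels: the barrier in electronic energy above the minimum at the reactant end of the path in the gas phase, always with the saddle point and the minima on both sides as optimised at B3LYP-D3(BJ)/def2-SVP, comes to 93.6 kcal/mol at B3LYP-D3(BJ)/def2-SVP, 92.8 kcal/mol at B3LYP/def2-SVP, 90.3 kcal/mol at M06-2X/def2-TZVP and 88.3 kcal/mol at ωB97M-V/def2-TZVP.

The reaction energies deserve a paragraph of their own. The geometry's own level yields a reaction energy of 78.4 kcal/mol in electronic energy between the minima at the two ends of the path at B3LYP-D3(BJ)/def2-SVP in the gas phase. With the dispersion term left out the calculation finds a reaction energy of 77.3 kcal/mol in electronic energy between the minima at the two ends of the path at B3LYP/def2-SVP//B3LYP-D3(BJ)/def2-SVP in the gas phase. Then comes a reaction energy of 72.0 kcal/mol in electronic energy between the minima at the two ends of the path at M06-2X/def2-TZVP//B3LYP-D3(BJ)/def2-SVP in the gas phase. The series closes with a reaction energy of 71.2 kcal/mol in electronic energy between the minima at the two ends of the path at ωB97M-V/def2-TZVP//B3LYP-D3(BJ)/def2-SVP in the gas phase.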